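`CO[C@@]1(C)C[C@:1]2(C)[N:6]=[CH:3][C@H:4]1[N:9]=[N:5]2>>CO[C@@]1(C)C[C:1](C)=[N:6][CH:3]=[CH:4]1.[N:9]#[N:5]`

`COC(=O)[C@@:1]12C[C@](C)(OC)[C@@H:4]([CH:3]=[N:6]1)[N:9]=[N:5]2>>COC(=O)[C:1]1=[N:6][CH:3]=[CH:4][C@@](C)(OC)C1.[N:9]#[N:5]`

The pair shown is made of two reactions of a single class: each time, from left to right as drawn, a retro-Diels-Alder loss of dinitrogen from the bridged adduct of an azine and an alkene or allene.

Single change between the two structures: the group on C1 is a methyl group in the methyl member and a methoxycarbonyl group in the methoxycarbonyl member. Everything else in these notes applies to both members.

Left-hand side: one bridged molecule. C1 and C4 are the bridgeheads, joined by three bridges of two atoms each: N5-N9, C3-N6 and a two-carbon bridge.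

Right-hand side: two separate molecules, a six-membered ring holding one nitrogen, plus dinitrogen.

Bonds gone: C1-N5 breaks and N9-C4 breaks, so N5 and N9 end up with no bond to carbon. No new pair of atoms gets bonded. What the right-hand side has instead sits between atoms that were already joined: C1-N6 rises to a double bond, C4-C3 rises to a double bond, N5-N9 rises to a triple bond, and C3-N6 drops to a single bond.

Where the changed group sits: directly on C1, on both sides, so on an atom whose bonds change. On the left C1 is a bridgehead carrying N5 and N6 as well; on the right it is the carbon end of the C1-N6 double bond. The atom bound to C1 is the methyl carbon in the methyl member and the carbonyl carbon in the methoxycarbonyl member. C4, the other carbon that parts with a nitrogen, lies two atoms away from C1 along each bridge.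

The four numbers rest on the structures optimised in the gas phase; for both members the reaction energy is taken between the separate, relaxed molecules of the two sides, right-hand side less left-hand side; a difference of 1.0 kcal/mol or less is too close to call; above that, the lower reaction energy is the more negative or less positive one; the four reaction energies are electronic energies, computed at B3LYP-D3(BJ)/def2-SVP.

For the reaction energy in the gas phase the calculation returns -33.5 kcal/mol for the methyl member and -35.9 kcal/mol for the methoxycarbonyl member: a difference of 2.4 kcal/mol, and the methoxycarbonyl member lies lower.

In a conductor-like polarizable continuum model of acetonitrile the methyl member shows a reaction energy of -31.1 kcal/mol, the methoxycarbonyl member one of -33.2 kcal/mol; the difference comes to 2.1 kcal/mol, and the lower value belongs to the methoxycarbonyl member.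

Run the methoxycarbonyl member's reaction forwards and the methyl member's backwards, on paper: the energy of that exchange is the methoxycarbonyl member's reaction energy less the methyl member's.

On going from the gas phase to the conductor-like model of acetonitrile the reaction energy of the methyl member shifts by +2.4 kcal/mol, the one of the methoxycarbonyl member by +2.7 kcal/mol; with its sign, the difference is -2.4 kcal/mol before and -2.1 kcal/mol after the change, 0.3 kcal/mol apart.

For 416 counted pairs from 385 reactions of the class, by size, reaction energies shift by 2.4 kcal/mol in the median and differences change by 0.3 kcal/mol; eight in ten differences change by no more than 0.7 kcal/mol; for the 191 pairs that can be ranked in the gas phase, the ranking in the conductor-like model of acetonitrile is the same in 157, reversed in none and too close to call in 34; this pair was itself counted for the class.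

For a pair of the class that was not counted, take the difference as it stands in the gas phase and use that value in the conductor-like model of acetonitrile: eight pairs out of ten stay within 0.7 kcal/mol; the lower member stays the lower in 157 of 191 pairs that can be ranked; a difference changes by 0.3 kcal/mol in the median, a reaction energy on its own shifts by 2.4 kcal/mol: at least twice as much; whether the continuum model is right in itself, these counts do not say.

For this pair the rule is off by 0.3 kcal/mol, a miss within the 0.7 kcal/mol that covers eight pairs in ten; the ranking is the same both times: the methoxycarbonyl member lies lower in the gas phase and in the conductor-like model of acetonitrile.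

How often such an estimate holds was counted on some computed cases of the class; for further cases it may hold less often.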